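All the forecaster had was the drawing, the list of bonds that change and the question; it had no number from any calculation. The reactant is `COC(=O)c1ccc([C@:3]2(C)[CH2:9][C:2](=O)[O:6]2)cc1`, and it carries a four-membered lactone ring. That ring is built from C3, C9, C2 and O6. C3 carries a methyl group and an aryl ring, and the aryl ring bears a methyl ester group para to C3. C9 is the ring methylene, joined to C3 and to C2. C2 is the carbonyl carbon of the ring, and O6 links it back to C3. On the other side of the arrow stand `[CH2:9]=[C:3](C)c1ccc(C(=O)OC)cc1` and `O=[C:2]=[O:6]`. To get there C9-C2 breaks and C3-O6 breaks, C9-C3 rises to a double bond, and O6-C2 rises to a double bond.

From these structures the forecaster reasoned that both ring bonds would break in a single event. It expected the bond at C3 to run well in front of the other. It thought that the transition state would carry positive character on C3 and negative character on the departing fragment. The forecaster reasoned that the methyl group and the aryl ring should both help that positive charge, which should bring the barrier down considerably compared with a ring lacking them. The para ester group was thought to take back a little of that help. The forecaster judged that opening the ring and forming carbon dioxide would release a lot of energy, and it reasoned that this should keep the transition state from lying too far along the path. The forecaster concluded that these effects balanced into one figure for the barrier. For the transition state, the forecaster expected C3-O6 to be well broken and C9-C2 to be moderately stretched. The forecaster concluded that one bond far along and the other not would place the transition state about midway overall.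

Now the calculation. The saddle point has a single imaginary frequency of 705i cm-1. Within that motion, of the stretching of the two breaking bonds in the imaginary mode, C9-C2 makes up 67%. Take the carbon-carbon bond of the ring, whose story runs from C9-C2 measuring 1.52 Å at the reactant end of the path to C9-C2 measuring 1.73 Å at the transition state. The forecast of 1.85 Å for C9-C2 is 0.12 Å longer than the calculated value and counts as a hit. For the other ring bond, the span is from C3-O6 measuring 1.48 Å at the reactant end of the path to C3-O6 measuring 2.23 Å at the transition state. The forecast of 2.15 Å for C3-O6 is 0.08 Å shorter than the calculated value and counts as a hit.

Distances leave a second question open, the state of the bonding at the saddle point. Bond orders are Wiberg bond orders in the IAO basis and charges are IAO charges, at B3LYP-D3(BJ)/def2-SVP. The breaking pair shows a bond order of 0.63 for C9-C2 at the transition state and a bond order of 0.15 for C3-O6. The pair headed for double bonds shows a bond order of 1.20 for C9-C3 and a bond order of 1.48 for O6-C2. Set against the starting bonds, C9-C2 stands at 33% of its change in bond order, and C3-O6 stands at 83% of its change in bond order. The two breaking bonds have made 58% of their change in bond order on average. The blind forecast that the transition state would be central holds: the transition state is central. Along the path C9-C2 lags behind C3-O6, and along the path the bonds change in one stage.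

The atoms that end up in carbon dioxide can be followed too. On the ring oxygen the pair is O6 with a charge of -0.37 e at the reactant end of the path and O6 with a charge of -0.55 e at the transition state. On the carbonyl carbon the pair is C2 with a charge of 0.53 e at the reactant end of the path and C2 with a charge of 0.56 e at the transition state.

That leaves the energies. Unless something else is named, an energy here is an enthalpy at ωB97X-D/def2-TZVP on geometries from B3LYP-D3(BJ)/def2-SVP in the gas phase, and a barrier is counted from the reactant at its lowest located minimum. The whole step has a reaction energy of -10.7 kcal/mol in enthalpy between the separate, relaxed molecules of the two sides at ωB97X-D/def2-TZVP//B3LYP-D3(BJ)/def2-SVP in the gas phase. The surroundings are the next question. Going from the gas phase to a conductor-like polarizable continuum model of toluene at B3LYP-D3(BJ)/def2-SVP, in electronic energy, lowers the barrier, counted from the reactant at its lowest located minimum, by 2.7 kcal/mol. Going from the gas phase to a conductor-like polarizable continuum model of acetonitrile at B3LYP-D3(BJ)/def2-SVP, in electronic energy, lowers the barrier, counted from the reactant at its lowest located minimum, by 5.1 kcal/mol. How high is the barrier itself? Keeping the structures of the saddle point and of the minima on both sides as B3LYP-D3(BJ)/def2-SVP gave them, the barrier in enthalpy above the reactant at its lowest located minimum in the gas phase is 30.5 kcal/mol at B3LYP-D3(BJ)/def2-SVP, 37.0 kcal/mol at M06-2X/def2-TZVP, 34.7 kcal/mol at ωB97X-D/6-311+G(d,p), 38.7 kcal/mol at ωB97X-D/def2-SVP and 35.3 kcal/mol at ωB97X-D/def2-TZVP. The blind forecast of 32.0 kcal/mol for the barrier in enthalpy above the reactant at its lowest located minimum at ωB97X-D/def2-TZVP//B3LYP-D3(BJ)/def2-SVP in the gas phase lies 3.3 kcal/mol under the calculated value.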